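`CCC(=O)[C@H:4]1[CH2:8][C:6](C(F)(F)F)=[N:1]1>>CCC(=O)/[CH:4]=[N:1]/[C:6](C(F)(F)F)=[CH2:8]`

`CC(=O)O[C@H:4]1[CH2:8][C:6](C(F)(F)F)=[N:1]1>>CC(=O)O/[CH:4]=[N:1]/[C:6](C(F)(F)F)=[CH2:8]`

Read from left to right, both reactions drawn here are of one class: each is a four-electron ring opening of a 1-azetine.

Same in both: a four-membered ring of N1, C4, C8 and C6, drawn with a double bond between C6 and N1, a trifluoromethyl group on C6, two hydrogens on C8 and one hydrogen on C4. The bond changes are the same too. The ring bond C8-C4 breaks and no new bond forms between separate atoms. C8-C6 rises to a double bond, N1-C4 rises to a double bond, and C6-N1 drops to a single bond.

The one changed group sits directly on C4, an atom that loses a ring bond and ends up double-bonded to N1. In the propanoyl member, that group is a three-carbon acyl chain whose carbonyl carbon is bonded to C4. In the acetoxy member, it is an acetyl group joined to C4 through an oxygen, so C4 carries oxygen as well as ring nitrogen.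

Each product is an open chain running C8, C6, N1, C4. C8 is now a methylene end, the trifluoromethyl group stays on C6, and C4 keeps its hydrogen and its group at the other end of the chain. The propanoyl product is a ketone, and the acetoxy product keeps its acetyl-oxygen link on C4.

The energies in both media rest on the geometries optimised in the gas phase; a gap is called only where it is larger than 1.0 kcal/mol; the numbers compared are electronic energies at B3LYP-D3(BJ)/def2-SVP; the zero of both barriers is the reactant at its lowest located minimum.

In the gas phase the calculation gives 31.7 kcal/mol for the propanoyl member and 26.2 kcal/mol for the acetoxy member, a gap of 5.5 kcal/mol with the acetoxy member as the lower.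

For the propanoyl member the barrier in a conductor-like polarizable continuum model of acetonitrile is 31.5 kcal/mol, for the acetoxy member it is 26.4 kcal/mol; the acetoxy member's is the lower by 5.1 kcal/mol.

The change from the gas phase to the conductor-like model of acetonitrile moves the propanoyl member's barrier by -0.2 kcal/mol and the acetoxy member's by +0.2 kcal/mol; the acetoxy member's barrier less the propanoyl member's makes a gap of -5.5 kcal/mol before the change and of -5.1 kcal/mol after, a move of 0.4 kcal/mol.

With 399 pairs of 336 reactions of this class counted, the median size of a barrier's move is 0.4 kcal/mol, that of a gap's move 0.4 kcal/mol; 0.9 kcal/mol or less is the move of eight gaps in ten; counted over the 266 pairs whose gap is called in the gas phase: the same order in the conductor-like model of acetonitrile in 248, the other order in none, too close to call in 18; this pair is among those counted.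

For a further pair of this class, the gap in the conductor-like model of acetonitrile is usually found within 0.9 kcal/mol of the gap in the gas phase; the barriers themselves move no further in this class: 0.4 kcal/mol in the median against 0.4 kcal/mol; these numbers leave aside how near the continuum model comes to the truth.

This pair's gap moves by 0.4 kcal/mol, within the allowance of 0.9 kcal/mol; the pair's order holds: the acetoxy member has the lower barrier in the gas phase and in the conductor-like model of acetonitrile.

How often such an estimate holds was counted on some computed cases of the class; for further cases it may hold less often.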